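Notes on the nitrone step. Start at the reactant end, where every bond stands as drawn: `COC(=O)C[N+:5](=[CH2:1])[O-:6].CCC[CH:2]=[CH2:3]>>CCC[C@@H:2]1[O:6][N:5](CC(=O)OC)[CH2:1][CH2:3]1`.

The step drawn here, read from left to right, is a 1,3-dipolar cycloaddition of a nitrone to an alkene.

Left partner, `[CH2:1]=[N+:5]([O-:6])CC(=O)OC`: C1 is a methylene end, double-bonded to N5. N5 carries the formal plus charge and O6 the formal minus, and N5 also holds the side chain, a methylene group linked to the methyl ester group. Right partner, `[CH2:3]=[CH:2]CCC`: a terminal alkene, with C3 as the methylene end and C2 as the carbon that bears the propyl group.

Now the other side, `CCC[C@H:2]1[CH2:3][CH2:1][N:5](CC(=O)OC)[O:6]1`: a five-membered ring running O6, N5, C1, C3, C2 and back to O6. The formal charges are gone, N5 keeps the ester side chain, and the propyl group stays on C2, now a stereocentre.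

Bookkeeping: two bonds form, C1-C3 and O6-C2. C1-N5 drops to a single bond, and C3-C2 drops to a single bond. So the methylene end of the alkene ends up on the carbon of the nitrone, and the propyl-bearing carbon ends up on its oxygen.

The transition state in this calculation is the exo one, with propyl as the reference group on the alkene, and the reacting atoms form a ring of five atoms there.

Conventions for these notes: unless something else is named, an energy here is an electronic energy at B3LYP-D3(BJ)/def2-SVP in the gas phase and a barrier is counted from the complex of the two partners. Also, the bond orders are of Wiberg's kind, in the IAO basis. The path runs in one stage.

Keep an eye on C1-C3 and O6-C2: once 26% of the stretch of the path in which the bonds change lies behind, the electronic energy at B3LYP-D3(BJ)/def2-SVP in the gas phase has come to 7.4 kcal/mol above the complex of the two partners; C1-C3 measures 2.49 Å (bond order 0.14), O6-C2 measures 2.38 Å (0.13).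

Where does the transition state lie? 48% of the stretch of the path in which the bonds change lies before the transition state. And how high does it stand? The calculation has a barrier of 10.9 kcal/mol above the complex of the two partners, in electronic energy at B3LYP-D3(BJ)/def2-SVP in the gas phase. Beside that number stands a barrier of 14.3 kcal/mol above the complex of the two partners, in electronic energy at ωB97M-V/def2-TZVP//B3LYP-D3(BJ)/def2-SVP in the gas phase.

Is this transition state early or late? Early or late is judged here by the bond orders: on average the two forming bonds have come 36% of their way at the transition state (early under 40%, late over 60%), which makes it early; the place on the way, in per cent of the stretch, is a second measure.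

Back to C1-C3 and O6-C2: once 49% of the stretch of the path in which the bonds change lies behind, the electronic energy at B3LYP-D3(BJ)/def2-SVP in the gas phase has come to 10.9 kcal/mol above the complex of the two partners; C1-C3 measures 2.16 Å (bond order 0.41), O6-C2 measures 2.17 Å (0.32).

From the point at 49% of that stretch the energy has 39.3 kcal/mol yet to fall to the minimum at the product end of the path. The calculation gives a -28.4 kcal/mol reaction energy between the minima at the two ends of the path, in electronic energy at B3LYP-D3(BJ)/def2-SVP in the gas phase.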